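`[CH2:7]=[S:8].Clc1ccc([C:2](=[O:5])[O:3][OH:6])cc1`

Student: How high is the barrier of this step, given that one saddle point can be quoted as several numbers?

Tutor: Start with what is drawn. S8 is doubly bonded to the methylene carbon C7. In the other molecule, H6 sits on O6, O6 is joined to O3, and O3 sits on the carbonyl carbon C2, which also bears O5 and a benzene ring with a chlorine atom. The whole step reads `[CH2:7]=[S:8].Clc1ccc([C:2](=[O:5])[O:3][OH:6])cc1>>[CH2:7]=[S:8]=[O:6].Clc1ccc([C:2]([OH:5])=[O:3])cc1`.

As drawn, from left to right, this step is an oxidation of a thiocarbonyl compound at sulfur to a sulfine (a thiocarbonyl oxide) by a peracid.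

S8-O6 and H6-O5 form, and O6-H6 and O6-O3 break. C2-O5 drops to a single bond, and O3-C2 rises to a double bond.

From the structures alone, what should the energies be? The forecaster pictured S8 attacking O6 with H6 swinging over to O5. It reasoned that the weak oxygen-oxygen bond and this proton relay would make the demand on the transition state small. It expected the lone pair on the doubly bonded sulfur to be less available than in a simple sulfide. The forecaster concluded that the barrier should be a little above that of a sulfide. It reasoned that exchanging the weak oxygen-oxygen bond for a strong sulfur-oxygen bond should release energy. It expected the stronger oxygen-hydrogen bond of the acid to help as well.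

Now the calculation. Energies are given in electronic energy at ωB97M-V/def2-TZVP//B3LYP-D3(BJ)/def2-SVP in the gas phase, unless something else is named, and a barrier is counted from the separated molecules. The saddle point comes out with a barrier of 17.8 kcal/mol in electronic energy above the separated molecules at ωB97M-V/def2-TZVP//B3LYP-D3(BJ)/def2-SVP in the gas phase.

The blind forecast of 13.0 kcal/mol for the barrier in electronic energy above the separated molecules at ωB97M-V/def2-TZVP//B3LYP-D3(BJ)/def2-SVP in the gas phase lies 4.8 kcal/mol under the calculated value.

Next we bring in the vibrations. Zero-point energy gives a barrier of 17.7 kcal/mol in electronic energy with zero-point energy above the separated molecules at ωB97M-V/def2-TZVP//B3LYP-D3(BJ)/def2-SVP in the gas phase. Enthalpy gives a barrier of 17.5 kcal/mol in enthalpy above the separated molecules at ωB97M-V/def2-TZVP//B3LYP-D3(BJ)/def2-SVP in the gas phase. Free energy brings a barrier of 27.4 kcal/mol in free energy (harmonic, 1 atm) above the separated molecules at ωB97M-V/def2-TZVP//B3LYP-D3(BJ)/def2-SVP in the gas phase.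

The treatment of low modes after Grimme places each vibration's entropy between that of a harmonic oscillator and that of a free rotor, closer to the rotor the softer the vibration, and it leaves zero-point energy and enthalpy harmonic. With it we reach a barrier of 28.7 kcal/mol in free energy (low modes after Grimme, 1 atm) above the separated molecules at ωB97M-V/def2-TZVP//B3LYP-D3(BJ)/def2-SVP in the gas phase.

The other standard state gives a barrier of 25.5 kcal/mol in free energy (harmonic, 1 M) above the separated molecules at ωB97M-V/def2-TZVP//B3LYP-D3(BJ)/def2-SVP in the gas phase. Combined with the low-mode treatment, it gives a barrier of 26.8 kcal/mol in free energy (low modes after Grimme, 1 M) above the separated molecules at ωB97M-V/def2-TZVP//B3LYP-D3(BJ)/def2-SVP in the gas phase.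

Now keep the geometries and change the method. With the saddle point and the minima on both sides kept as optimised at B3LYP-D3(BJ)/def2-SVP, the barrier in electronic energy above the separated molecules in the gas phase comes to 8.4 kcal/mol at B3LYP-D3(BJ)/def2-SVP, 10.7 kcal/mol at B3LYP/6-31G(d), 21.7 kcal/mol at M06-2X/6-31G(d), 17.5 kcal/mol at ωB97X-D/def2-TZVP and 17.8 kcal/mol at ωB97M-V/def2-TZVP. Set against the geometry's own method, the first change is this: in electronic energy in the gas phase, the change from B3LYP-D3(BJ)/def2-SVP to B3LYP/6-31G(d)//B3LYP-D3(BJ)/def2-SVP raises the barrier, counted from the separated molecules, by 2.3 kcal/mol. Then, in electronic energy in the gas phase, the change from B3LYP-D3(BJ)/def2-SVP to M06-2X/6-31G(d)//B3LYP-D3(BJ)/def2-SVP raises the barrier, counted from the separated molecules, by 13.3 kcal/mol. Finally, in electronic energy in the gas phase, the change from B3LYP-D3(BJ)/def2-SVP to ωB97X-D/def2-TZVP//B3LYP-D3(BJ)/def2-SVP raises the barrier, counted from the separated molecules, by 9.1 kcal/mol.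

Last comes the surrounding medium. One model of the polar solvent goes first, and going from the gas phase to a conductor-like polarizable continuum model of acetonitrile at B3LYP-D3(BJ)/def2-SVP, in electronic energy, lowers the barrier, counted from the separated molecules, by 3.4 kcal/mol. A second model of that solvent comes next, and going from the gas phase to the SMD (solvation model based on density) continuum model of acetonitrile at B3LYP-D3(BJ)/def2-SVP, in electronic energy, lowers the barrier, counted from the separated molecules, by 1.8 kcal/mol. The other solvent then takes its turn, and going from the gas phase to a conductor-like polarizable continuum model of toluene at B3LYP-D3(BJ)/def2-SVP, in electronic energy, lowers the barrier, counted from the separated molecules, by 1.7 kcal/mol. Its second model closes the series, and going from the gas phase to the SMD (solvation model based on density) continuum model of toluene at B3LYP-D3(BJ)/def2-SVP, in electronic energy, moves the barrier, counted from the separated molecules, by 0.4 kcal/mol, which counts as about the same.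

Where does the step lead? The path shows a reaction energy in electronic energy between the minima at the two ends of the path at ωB97M-V/def2-TZVP//B3LYP-D3(BJ)/def2-SVP in the gas phase that comes to -60.4 kcal/mol. The geometry's method gives a reaction energy in electronic energy between the minima at the two ends of the path at B3LYP-D3(BJ)/def2-SVP in the gas phase that comes to -49.7 kcal/mol. The separated molecules give a reaction energy in electronic energy between the separate, relaxed molecules of the two sides at ωB97M-V/def2-TZVP//B3LYP-D3(BJ)/def2-SVP in the gas phase that comes to -54.5 kcal/mol.

The blind forecast of -52.0 kcal/mol for the reaction energy in electronic energy between the separate, relaxed molecules of the two sides at ωB97M-V/def2-TZVP//B3LYP-D3(BJ)/def2-SVP in the gas phase lies 2.5 kcal/mol over the calculated value.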